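`[CH3:9][OH:3].Fc1ccccc1[N:7]=[CH2:4]`

Both reactions start from the same alcohol, methanol, `[CH3:9][OH:3]`, and both give the same aldehyde, formaldehyde, `[CH2:9]=[O:3]`. Both use an imine with a methylene end, C4, double-bonded to N7. In both, two hydrogens leave methanol in the same step: H9 goes from C9 to C4, and H3 goes from O3 to N7. The new bonds are H9-C4 and H3-N7, while H9-C9 and O3-H3 break. C4-N7 drops to a single bond and C9-O3 rises to a double bond.

What is changed? Only the group on N7. One reaction is `[CH3:9][OH:3].Fc1ccccc1[N:7]=[CH2:4]>>[CH2:9]=[O:3].Fc1ccccc1[NH:7][CH3:4]`, the other `[CH3:9][OH:3].COC[N:7]=[CH2:4]>>[CH2:9]=[O:3].COC[NH:7][CH3:4]`. The 2-fluorophenyl group joins N7 through a ring carbon, with fluorine on the neighbouring ring carbon. The methoxymethyl group joins N7 through a methylene carbon that also bears the oxygen of a methoxy group. N7 gains a bond to the former H3: the change sits directly on a reacting atom, one bond from C4.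

Several questions are open. How high is the barrier in each member? How far has H3-N7 come at each transition state? Does anything reach H9-C4, at the neighbouring carbon, or the bonds on the methanol side? What charge does N7 carry?

The barrier comes next. Unless something else is named, an energy here is an electronic energy at ωB97M-V/def2-TZVP on geometries from B3LYP-D3(BJ)/def2-SVP in the gas phase, and a barrier is counted from the separated molecules. In the calculation, going from the 2-fluorophenyl member to the methoxymethyl member raises the barrier in electronic energy above the separated molecules at ωB97M-V/def2-TZVP//B3LYP-D3(BJ)/def2-SVP in the gas phase by 1.5 kcal/mol, from 28.1 kcal/mol to 29.6 kcal/mol.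

Where on the path does each transition state stand, and how far has each bond come there? Bond orders are Wiberg bond orders in the IAO basis and charges are IAO charges, at B3LYP-D3(BJ)/def2-SVP. As for the position, the transition state is central in both members.

The group stands on N7. The bond to ask about now is H3-N7, the one that N7 gains. H3-N7 is further along than H9-C4 at the transition state of the 2-fluorophenyl member, and H3-N7 is further along than H9-C9 at the transition state of the 2-fluorophenyl member. H3-N7 is further along than H9-C4 at the transition state of the methoxymethyl member, and H3-N7 is further along than H9-C9 at the transition state of the methoxymethyl member.

Then comes O3-H3, the bond that H3 leaves. At the transition state of the 2-fluorophenyl member, O3-H3 and H3-N7 are about equally far along, and at the transition state of the methoxymethyl member, O3-H3 and H3-N7 are about equally far along.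

That leaves H9, on its way between two carbons. How do H9-C9 and H9-C4 stand to each other? At the transition state of the 2-fluorophenyl member, H9-C9 and H9-C4 are about equally far along, and H9-C9 and H9-C4 are about equally far along at the transition state of the methoxymethyl member.

And the distances and charges of the reacting atoms? The two members are about the same in the H9-C4 distance, the H3-N7 distance, the H9-C9 distance, the O3-H3 distance, the charge on H9, the charge on C9, the charge on O3, the charge on H3 and the charge on C4, all at the transition state. The atom that carries the changed group is N7. The charge on N7 at the transition state of the 2-fluorophenyl member, -0.26 e, is more positive than that at the transition state of the methoxymethyl member, -0.31 e.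

Where does each step end? The products are formaldehyde with the amine `CNc1ccccc1F` in one reaction and with the amine `CNCOC` in the other. For these two ends, the reaction energy in electronic energy between the separate, relaxed molecules of the two sides at ωB97M-V/def2-TZVP//B3LYP-D3(BJ)/def2-SVP in the gas phase for the 2-fluorophenyl member, -8.5 kcal/mol, is lower than that for the methoxymethyl member, -4.2 kcal/mol.

Last, how far does the effect on the barrier hang on the level? The barrier in electronic energy above the separated molecules at B3LYP-D3(BJ)/def2-SVP in the gas phase for the methoxymethyl member, 19.0 kcal/mol, is higher than that for the 2-fluorophenyl member, 16.8 kcal/mol.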